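`F[C:5]([CH:1]=[CH2:8])=[CH2:6].C/[N:4]=[CH:9]/c1ccncc1`

Fluorine sits on C5 of the diene `F[C:5]([CH:1]=[CH2:8])=[CH2:6]`, the carbon bonded to the terminal methylene C6 and to C1, which carries the second terminal methylene C8. In the imine `C/[N:4]=[CH:9]/c1ccncc1`, N4 bears a methyl group and C9 bears a pyridyl ring. Each end of the diene can bond to either imine atom, and this gives a fork. On the meta paths, drawn as `F[C:5]([CH:1]=[CH2:8])=[CH2:6].C/[N:4]=[CH:9]/c1ccncc1>>C[N:4]1[CH2:8][CH:1]=[C:5](F)[CH2:6][C@@H:9]1c1ccncc1`, C6-C9 and C8-N4 form. On the para paths, drawn as `F[C:5]([CH:1]=[CH2:8])=[CH2:6].C/[N:4]=[CH:9]/c1ccncc1>>C[N:4]1[CH2:6][C:5](F)=[CH:1][CH2:8][C@H:9]1c1ccncc1`, C8-C9 and C6-N4 form. Either way the reacting atoms form a ring of six atoms at the transition state. C5-C1 rises to a double bond, while C6-C5, C1-C8 and C9-N4 each drop to a single bond. Each choice of bonds comes in an exo and an endo form, which gives four paths. The exo meta path ends in `CN1CC=C(F)C[C@@H]1c1ccncc1`, the endo meta path in `CN1CC=C(F)C[C@H]1c1ccncc1`, and both para paths in `CN1CC(F)=CC[C@H]1c1ccncc1`. The meta products are drawn as mirror images, but the hand shown is arbitrary: the reactants are achiral, so each path, meta or para, gives both enantiomers.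

From the structures the forecaster reasoned that fluorine on C5 would feed lone-pair density into the diene. It thought that C6 would then be the more nucleophilic terminus and C8 the poorer one. C9 was expected to be the electrophilic end of the imine, since the pyridyl ring would pull density away. The forecaster expected that the meta paths would lie below the para paths, since bonding C6 to C9 should join the rich terminus to the poor one. The forecaster judged that the para paths would put the poorer terminus on C9 and set the carbon-fluorine bond beside the nitrogen lone pair at a cost. The forecaster reasoned that the diene would give the pyridyl ring no reward in the endo form. The forecaster expected that exo would lie below endo within each pair, and that the gap between meta and para would exceed the gap between exo and endo.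

Unless something else is named, an energy here is an electronic energy at ωB97M-V/def2-TZVP on geometries from B3LYP-D3(BJ)/def2-SVP in the gas phase and a barrier is counted from the separated molecules. The blind forecast that the barriers would rise in the order the exo meta path, the endo meta path, the exo para path and the endo para path holds: in rising order of the barrier in electronic energy above the separated molecules at ωB97M-V/def2-TZVP//B3LYP-D3(BJ)/def2-SVP in the gas phase: the exo meta path, 21.7 kcal/mol; the endo meta path, 23.6 kcal/mol; the exo para path, 24.8 kcal/mol; the endo para path, 28.3 kcal/mol.

The two meta paths make the same bonds and go by the names exo and endo. Within this pair, the exo meta path is favoured over the endo meta path, of the paths computed. The barrier in electronic energy above the separated molecules at ωB97M-V/def2-TZVP//B3LYP-D3(BJ)/def2-SVP in the gas phase of the endo meta path lies 1.9 kcal/mol above that of the exo meta path. Between the two exo paths the choice of bonds changes: the barrier in electronic energy above the separated molecules at ωB97M-V/def2-TZVP//B3LYP-D3(BJ)/def2-SVP in the gas phase of the exo para path lies 3.1 kcal/mol above that of the exo meta path. Across all four paths the calculation gives a range of 6.6 kcal/mol between the lowest and the highest value of the barrier in electronic energy above the separated molecules at ωB97M-V/def2-TZVP//B3LYP-D3(BJ)/def2-SVP in the gas phase in the series. On the product side, in rising order of the reaction energy in electronic energy between the separate, relaxed molecules of the two sides at ωB97M-V/def2-TZVP//B3LYP-D3(BJ)/def2-SVP in the gas phase: the endo para path, -32.0 kcal/mol, and the exo para path, -32.0 kcal/mol, and the endo meta path, -31.6 kcal/mol, and the exo meta path, -31.6 kcal/mol, about the same.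

Next come the transition states themselves. By bond order is meant the Wiberg bond order in the IAO basis, by charge the IAO charge, at B3LYP-D3(BJ)/def2-SVP. The two new bonds can be traced path by path. C6-C9 has covered 18% of the way to its product bond order at the transition state of the exo meta path, while C8-N4 has covered 54% of the way to its product bond order. At the transition state of the exo meta path, C8-N4 is further along than C6-C9, and the transition state of the exo meta path is early. The endo meta path makes the same two bonds. C6-C9 has covered 26% of the way to its product bond order at the transition state of the endo meta path, while C8-N4 has covered 54% of the way to its product bond order. C8-N4 is further along than C6-C9 at the transition state of the endo meta path, and the transition state of the endo meta path is early. The para pair closes C8-C9 and C6-N4. C8-C9 has covered 19% of the way to its product bond order at the transition state of the exo para path, while C6-N4 has covered 55% of the way to its product bond order. At the transition state of the exo para path, C8-C9 is less advanced than C6-N4, and the transition state of the exo para path is early. The endo para path makes the same pair of bonds. C8-C9 has covered 35% of the way to its product bond order at the transition state of the endo para path, and C6-N4 has covered 49% of the way to its product bond order. In the calculation, the transition state of the endo para path is central.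

The imine nitrogen is the atom to compare now. The exo paths show N4 with a charge of -0.18 e at the transition state of the exo meta path and N4 with a charge of -0.18 e at the transition state of the exo para path. The endo paths show N4 with a charge of -0.22 e at the transition state of the endo meta path and N4 with a charge of -0.24 e at the transition state of the endo para path. Does the charge on N4 at the transition state go along with the barrier?

Among the four paths, in three of the four pairs that differ in both, the lower barrier in electronic energy above the separated molecules at ωB97M-V/def2-TZVP//B3LYP-D3(BJ)/def2-SVP in the gas phase goes with the less negative charge on N4 at the transition state, in the other one with the more negative; in two further pairs the barrier differs though that charge does not.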